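`Fc1cccc(/[CH:4]=[CH:1]\[CH2:6][O:3][CH:8]=[CH2:7])c1`

Ring of six atoms: C4, C1, C6, O3, C8, C7, with the gap between C7 and C4 closing it. In the starting molecule, `C=COC/C=C\c1cccc(F)c1`, this ring is still an open chain; with labels it is `Fc1cccc(/[CH:4]=[CH:1]\[CH2:6][O:3][CH:8]=[CH2:7])c1`. O3 is an ether oxygen with two different carbons on it. On one side sits C8, the inner carbon of a terminal alkene, and C7 is the bare methylene end of that alkene. On the other side sits C6, a saturated methylene carbon, and C6 is joined to C1. C1 and C4 share a second carbon-carbon double bond, drawn cis: the aryl ring on C4 and the carbon C6 on C1 lie on the same side of it. That aryl ring is the one substituent on the chain. It is a phenyl ring with a single fluorine, meta to the ring carbon that holds C4. All other open positions on the chain carry hydrogen.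

In this step C7-C4 forms and O3-C6 breaks. C8-O3 rises to a double bond, and C6-C1 rises to a double bond. C7-C8 drops to a single bond, and C1-C4 drops to a single bond. At the saddle point the ring of six atoms is boat-shaped.

The product is `[CH2:6]=[CH:1][C@H:4]([CH2:7][CH:8]=[O:3])c1cccc(F)c1`. O3 is now the carbonyl oxygen of an aldehyde at C8, and C7 is a methylene link between C8 and C4. C1 and C6 make up a terminal vinyl group on C4. The fluorinated aryl ring stays on C4, with the fluorine still meta. C4 now carries four different groups: hydrogen, the aryl ring, C7 and C1. It is a stereocentre, drawn with one configuration.

A card of this reaction's class is counted over 49 reactions that we have computed ourselves, each with a path that joins its two ends; each is, as drawn, a Claisen-type [3,3]-sigmatropic rearrangement of an allyl vinyl or allyl aryl ether, sulfide or amine; all of them are computed here along the path that passes through a boat-shaped saddle point, start from a 6-substituted allyl vinyl ether, and vary in the (Z) group on the end carbon of the allyl part. Energies are electronic energies at ωB97M-V/def2-TZVP//B3LYP-D3(BJ)/def2-SVP in the gas phase; a barrier counts from the minimum at the reactant end of the path. The card's barriers have a median of 39.8 kcal/mol; eight of ten lie between 37.4 kcal/mol and 41.1 kcal/mol. The card's test on itself: each member is left out in turn and given the median of the others; the mean absolute error is 1.4 kcal/mol, and 82% of the estimates lie within two kcal/mol. The card's estimate for this reaction, made without it, comes to 39.6 kcal/mol. Its calculated barrier is 40.5 kcal/mol. Among the card's barriers this one lies inside the span that holds eight of ten. The estimate came out 0.9 kcal/mol too low, a miss about as large as the card's mean error of 1.4 kcal/mol. At the saddle point, C7-C4 measures 2.44 Å to 2.52 Å in eight of ten of the card's reactions, 2.49 Å by the card's estimate and 2.49 Å in the calculation; O3-C6 measures 1.97 Å to 2.10 Å in eight of ten of the card's reactions, 2.03 Å by the card's estimate and 2.03 Å in the calculation. The saddle point is central, judged by how far the bond changes have come.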